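`CC(C)[N:2]=[N+:1]=[N-:9].FC(F)(F)[C:8]#[N:6]`

Two bonds have to be made, N2-C8 and N9-N6, and the drawing has none to break outright. The reaction as drawn is `CC(C)[N:2]=[N+:1]=[N-:9].FC(F)(F)[C:8]#[N:6]>>CC(C)[n:2]1[n:1][n:9][n:6][c:8]1C(F)(F)F`. As drawn, from left to right, this step is a 1,3-dipolar cycloaddition of an organic azide to a nitrile.

On the left stands the azide, a row of three nitrogens joined by double bonds as drawn. N2 carries the isopropyl group, N1 sits in the middle with a formal plus charge, and N9 is the free end with a formal minus charge. The other partner is a carbon and a nitrogen joined by a triple bond: C8 carries the trifluoromethyl group and N6 is the free end. Joining N2 to C8 and N9 to N6 ties the ends of the azide to the ends of the triple bond, so a ring closes. Count the atoms round it: N2, N1, N9, N6, C8, and back to N2. The drawn product is a ring of five atoms, four of them nitrogen and one carbon. N1-N9 and C8-N6 stay in place as links of that ring. Neither the isopropyl group nor the trifluoromethyl group gains or loses a bond in the drawing.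

A drawing gives the atoms and the bonds; the height of the climb and the place of its top have to come from the calculation. A word on the numbers that come next: energies are given in electronic energy at B3LYP-D3(BJ)/def2-SVP in the gas phase, unless something else is named, and a barrier is counted from the complex of the two partners. For the bonds, the bond orders are of Wiberg's kind, in the IAO basis and the charges are IAO charges.

Now watch the gap between N2 and C8 and the gap between N9 and N6. In the calculation, at 27% of the stretch of the path in which the bonds change the electronic energy at B3LYP-D3(BJ)/def2-SVP in the gas phase is 14.7 kcal/mol above the complex of the two partners, with N2-C8 at 2.06 Å (bond order 0.24), N9-N6 at 2.40 Å (0.14).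

Where does the transition state lie? The transition state comes at 42% of the stretch of the path in which the bonds change. How high does the path stand at that point? The calculation finds a barrier in electronic energy above the complex of the two partners at B3LYP-D3(BJ)/def2-SVP in the gas phase that comes to 17.4 kcal/mol. Taken again on the same geometry, the energies give a barrier in electronic energy above the complex of the two partners at ωB97M-V/def2-TZVP//B3LYP-D3(BJ)/def2-SVP in the gas phase that comes to 21.1 kcal/mol.

How far have the two forming bonds come by then? The two forming bonds have made 28% of their change in bond order at the transition state, on average: by that measure (under 40% early, over 60% late) it is early; where it lies on the way, in per cent of the stretch, is another measure. Along the path the bonds change in one stage.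

Back to N2-C8 and N9-N6 on the far side of the top. Here, at 50% of the stretch of the path in which the bonds change the electronic energy at B3LYP-D3(BJ)/def2-SVP in the gas phase is 16.3 kcal/mol above the complex of the two partners, with N2-C8 at 1.77 Å (bond order 0.57), N9-N6 at 2.14 Å (0.41).

The point at 50% of that stretch is not the path's end: its energy stands 50.5 kcal/mol above the minimum at the product end of the path. The calculation gives a reaction energy of -34.2 kcal/mol in electronic energy between the minima at the two ends of the path at B3LYP-D3(BJ)/def2-SVP in the gas phase.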